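What happens in this step, atom by atom, and how high is its barrier?

Read the groups off the drawing: `CC[C@H:1]([CH:8]=[CH2:3])[N+:6](C)(C)[O-:2]>>CC/[CH:1]=[CH:8]\[CH2:3][O:2][N:6](C)C`. As drawn, from left to right, this step is a [2,3]-Meisenheimer rearrangement of an allylic amine oxide.

In the reactant, C1 is a stereocentre bearing one hydrogen, an ethyl group and the positively charged nitrogen N6. N6 carries two methyl groups and the negatively charged oxygen O2. Next to C1 stands a vinyl group: C8 bears one hydrogen and is double-bonded to the terminal methylene carbon C3. In this step, C1-N6 breaks and C3-O2 forms. C3-C8 drops to a single bond, and C8-C1 rises to a double bond, drawn cis, with the ethyl group on C1 and C3 on C8. In the product, C3 bears O2 as a methylene carbon, and N6 and O2 carry no formal charge.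

B3LYP-D3(BJ)/def2-SVP, gas phase, for energies, geometries and harmonic frequencies alike; in this class one molecule passes through the saddle point, and both barriers count from the reactant at its lowest located minimum. Vibrations keep half a quantum each even at absolute zero: the zero-point energy; its change on the way to the saddle point goes into the barrier. This step has an electronic barrier of 13.7 kcal/mol; with zero-point energy it stands at 12.5 kcal/mol: a correction of -1.2 kcal/mol. Counted over 91 of the class's steps, the correction has a median of -1.5 kcal/mol; the middle four fifths reach from -1.9 kcal/mol to -0.9 kcal/mol; the step told here lies inside that range. For a further step of the class: its electronic barrier less 1.5 kcal/mol, margin 0.6 kcal/mol: enough in at least four of five counted steps. Tried on this step: 13.7 kcal/mol with 1.5 kcal/mol taken off comes to 12.2 kcal/mol; the calculation gives 12.5 kcal/mol: 0.3 kcal/mol off, inside the margin. With the geometries unchanged, a better level, ωB97M-V/def2-TZVP, gives this step an electronic barrier of 24.9 kcal/mol.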